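`Clc1ccc(-c2cc([CH:4]=[O:3])c(-c3ccccc3)s2)cc1.[FeH2:8]<-1<-2(<-[P:1](C)(C)CC[NH:6]1CC[P]2(C)C)<-[C-]#[O+]`

The organic partner is an aldehyde: C4 carries O3 and is bound to a thiophene ring, on the carbon next to the one bearing a phenyl group, while a chlorophenyl group sits on the ring carbon at the far side of the sulfur. It meets an iron dihydride complex in this step: `Clc1ccc(-c2cc([CH:4]=[O:3])c(-c3ccccc3)s2)cc1.[FeH2:8]<-1<-2(<-[P:1](C)(C)CC[NH:6]1CC[P]2(C)C)<-[C-]#[O+]>>[FeH+:8]<-1<-2(<-[NH:6](CC[P]2(C)C)CC[P:1]1(C)C)<-[C-]#[O+].Clc1ccc(-c2cc([CH2:4][O-:3])c(-c3ccccc3)s2)cc1`. The step is the shift of a hydride from a pincer complex of iron to a carbonyl group, as far as the ion pair. The two drawn molecules form one complex at the start. The source of both energies and geometries is OrbMol v2, which is a neural network potential. At the start Fe8 carries carbon monoxide and an amine pincer with two dimethylphosphino arms. Each arm runs from N6 through a chain of two carbons to phosphorus and closes a ring with Fe8. Fe8 also bears the hydrides H8a and H8b, and N6 bears H6. An arrow in the drawing is a bond whose two electrons come from the ligand. As drawn, C4-H8a forms, and Fe8-H8a breaks.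

The forecaster saw the structures, the type of step, the method and a remark on the start, and no number. The forecaster began at the metal, where the two hydrides lay opposite each other, each weakening the other's bond to iron and leaving H8a strongly hydridic. The forecaster reasoned that the electron-rich phosphine arms pushed in further density and that the single carbon monoxide took back only part of it, which made the metal a strong donor. H6 on N6 was taken to hold O3, fixing the aldehyde at the outset and easing the cost of separating charge in the gas phase. The remaining hydride H8b was pictured moving towards the vacated site, with the cationic iron steadied by the tightly held alkoxide. The thiophene ring was judged to damp the electrophilicity of C4 a little, the chlorophenyl group offset this only weakly, and the outer-sphere path and the small methyl groups left little crowding. From this the forecaster settled on a low barrier above the minimum held by that contact, a step level or gently uphill, and therefore an early saddle point, though this last inference is mistaken, since by Hammond's postulate such a step suggests a central or somewhat late one. Fe8-H8a was thought to stretch only a little by then, while C4-H8a stayed long, the new bond being far from complete.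

All three points were computed with paired spins, as a singlet. OrbMol v2 aims to copy ωB97M-V/def2-TZVPD, and a small network taught at this level on like steps corrected the electronic energies. Zero-point energy is missing from the electronic energies, while a hydrogen moves in this step. Numbers mean gas-phase electronic energy, measured from the first minimum. The step demands a climb of 4.8 kcal/mol to the saddle point. Only one starting arrangement and conformer of the partners was followed. For the barrier the forecast stood at 8.0 kcal/mol, 3.2 kcal/mol too high. The end minus the start comes to 0.6 kcal/mol, and the two count as level. Fe8-H8a is 1.65 Å at the top, and the guess of 1.65 Å for Fe8-H8a in the transition structure met the computed value. At the top C4-H8a comes to 1.60 Å, and on C4-H8a at the transition state the forecaster said 1.75 Å, which is 0.15 Å too long. O3···H6 is 1.72 Å at the top, and N6-H6 stands at 1.04 Å at the top. O3-C4 is 1.25 Å at the top. Fe8-H8b is 1.54 Å at the top, while at the top Fe8-P1 measures 2.18 Å. Fe8-N6 comes to 2.06 Å at the top. No bond lengths are given for the start and the end, as too few were checked.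

At the finish the organic partner is an alkoxide, with the former H8a on C4 and the charge on O3, and the iron fragment is a cation that keeps carbon monoxide, the pincer and H8b. The drawing leaves it out, but at the end H8a is still held by Fe8 as well. At the end H6 is still on N6 and holds O3, and the two ions lie together as a pair. The earlier and later steps of the cycle were not calculated.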